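The forecaster's first thought on seeing `[H]/N=C/OC(N)=O` next to `NC(=O)O[C-]=[NH2+]` would be that we have a hydrogen hopping between neighbours. Let us draw it out on the board, as `[H]/[N:6]=[CH:4]/OC(N)=O>>NC(=O)O[C-:4]=[NH2+:6]`. H4 starts on C4, the carbon that also carries the carbamate oxygen. N6 is doubly bonded to C4 and already holds one hydrogen of its own. In the product drawing C4 has a formal negative charge and N6 a formal positive charge with two hydrogens on it. Only two bonds are in play: C4-H4 breaks and N6-H4 forms. The rest of the skeleton is drawn the same on both sides.

Now the reasoning from the structures alone. The forecaster pictured the product as a divalent carbon supported by the lone pair of its nitrogen neighbour. It reasoned that this species should lie well above the starting imine in energy. The forecaster concluded that the barrier would have to sit above that energy difference. It thought that the carbonyl of the carbamate group would push the barrier up. For the geometry, the forecaster pictured a tight arrangement in which H4 should bridge the two atoms. The forecaster argued that the transition state should look like the high-energy end of the path, and it expected H4 to stand closer to the nitrogen than to the carbon. Its guess for the position of the transition state was late.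

We turn to the computed structures, and we begin with the geometry. At the start the optimised reactant has a C4-H4 distance of 1.10 Å at the reactant end of the path. At the saddle point we find a C4-H4 distance of 1.30 Å at the transition state. On this breaking bond, the forecast of 1.35 Å for C4-H4 was 0.05 Å too long, which counts as a hit. The partner bond shows an N6-H4 distance of 1.29 Å, and it ends as an N6-H4 distance of 1.03 Å at the product end of the path. The blind forecast of 1.30 Å for N6-H4 at the transition state was 0.01 Å too long, which counts as a hit. The saddle point carries a single imaginary frequency of 1650i cm-1, and of the stretching of the two forming and breaking bonds in the imaginary mode, N6-H4 makes up 70%.

Next we ask how high the saddle point stands. A word on conventions: the level is ωB97M-V/def2-TZVP//B3LYP-D3(BJ)/def2-SVP in the gas phase and the energies are given in electronic energy, unless something else is named; a barrier is counted from the minimum at the reactant end of the path. The two minima are separated by a reaction energy of 25.0 kcal/mol in electronic energy between the minima at the two ends of the path at ωB97M-V/def2-TZVP//B3LYP-D3(BJ)/def2-SVP in the gas phase. For the climb itself the calculation gives a barrier in electronic energy above the minimum at the reactant end of the path at ωB97M-V/def2-TZVP//B3LYP-D3(BJ)/def2-SVP in the gas phase that comes to 84.7 kcal/mol. Set against that number, the blind forecast of 72.0 kcal/mol for the barrier in electronic energy above the minimum at the reactant end of the path at ωB97M-V/def2-TZVP//B3LYP-D3(BJ)/def2-SVP in the gas phase was 12.7 kcal/mol too low.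

What remains on the board is the question of where along the path the saddle point sits. For that we need bond orders, and by bond order is meant the Wiberg bond order in the IAO basis, by charge the IAO charge, at B3LYP-D3(BJ)/def2-SVP. We read C4-H4 with a bond order of 0.49 at the transition state and N6-H4 with a bond order of 0.41. In terms of progress, C4-H4 has made 48% of its change in bond order, and N6-H4 has made 48% of its change in bond order. The charges can be followed as well. C4 goes from 0.24 e on C4 at the reactant end of the path to 0.06 e on C4 at the transition state. H4 goes from 0.13 e on H4 at the reactant end of the path to 0.25 e on H4 at the transition state. As for the course of the path, the path runs in one stage. Regarding the position of the saddle point, the blind forecast that the transition state would be late does not hold: the transition state is central.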